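Student: How do I work out what happens when this cyclobutene opens, and what it costs?

Here is the problem in full. Take the step `C[CH:9]1[CH2:2][CH:1]=[C:4]1C>>C/[CH:9]=[C:4](\C)[CH:1]=[CH2:2]`. The RGD1 data set gives the saddle point and the energies: electronic energies at B3LYP-D3/TZVP in the gas phase, each side as the set optimised it. Ours, on the set's geometries, are the bond orders (Wiberg, IAO basis) and the IAO charges, at B3LYP-D3(BJ)/def2-SVP. The set assigned the saddle point to this reaction with a trained classifier, and it reports no path followed from it at a DFT level. In the set the step runs the other way round, from the side told here as the product; the barrier at the set's level is counted from the set's own energies of the saddle point and of the side told here as the reactant. Wanted are the barrier above the reactant and the position of the transition state between the two sides.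

Begin with the drawn structures. The reactant `C[C:4]1=[CH:1][CH2:2][CH:9]1C` is a ring of four carbons, C9, C2, C1 and C4, with a double bond between C4 and C1 and one methyl group each on C4 and C9. The product `[CH2:2]=[CH:1]/[C:4](C)=[CH:9]/C` is an open chain with the same carbons. Setting the two drawings side by side, C9-C2 breaks, C4-C9 rises to a double bond, C4-C1 drops to a single bond, and C1-C2 rises to a double bond. All four reacting atoms sit in one ring of four at the transition state.

How wide is the gap between C9 and C2 at the saddle point? The optimised structure has a C9-C2 distance of 2.16 Å at the transition state, and with it comes a C9-C2 bond order of 0.61. What has become of the other three bonds there? The bond orders show a C4-C9 bond order of 1.30, a C4-C1 bond order of 1.56 and a C1-C2 bond order of 1.36. How far has the breaking bond come? In shares of change, C9-C2 stands at 42% of its change in bond order. What kind of transition state is that? By the calculation's measure, this is a central transition state.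

How high is the climb? The calculation gives a barrier of 32.8 kcal/mol above the reactant. Where does the product stand in energy? The two sides are separated by a reaction energy that comes to -12.1 kcal/mol. For the way back, closing the ring again, the computed figure is a reverse barrier of 44.9 kcal/mol above the product.

Answer: a barrier of 32.8 kcal/mol above the reactant at B3LYP-D3/TZVP; a central transition state.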